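At the reactant end of the path, before any bond has started to change, there is a single molecule: `Clc1ccccc1[N:3]1[C:10](c2ccccc2)=[CH:7][C:6](=[O:5])[C:8]1=[O:4]`. What does its skeleton look like? A five-membered ring holds it together, and walking round that ring one meets N3, C10, C7, C6 and C8, with C8 bonded back to N3. The one carbon-carbon double bond of the ring joins C10 and C7.

What does each ring atom carry? N3 has a chlorophenyl group, with the chlorine on the ring carbon next to the one bonded to N3. It has three bonds to carbon and bears no hydrogen. C10 carries an unsubstituted phenyl group, and C7 carries one hydrogen. C6 and C8 are both carbonyl carbons: C6 is double-bonded to O5, C8 is double-bonded to O4, and the two carbons are directly bonded to each other. C8 is also bonded to N3, which makes it an amide carbonyl carbon, whereas C6 is a ketone carbon, bonded to C7 on its other side.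

And what stands at the other end of the path? There are two molecules there, `Clc1ccccc1/[N:3]=[C:10](\c1ccccc1)[CH:7]=[C:6]=[O:5]` and `[C-:8]#[O+:4]`.

The step drawn here, read from left to right, is a loss of carbon monoxide from a pyrrole-2,3-dione to an imidoylketene.

Which bonds must break to get there? Two, and both are at C8: N3-C8 and C8-C6. No new bond forms between separate atoms. C8 departs with O4 as carbon monoxide, and C8-O4 rises to a triple bond.

What becomes of the atoms left behind? The ring is gone, and N3, C10, C7, C6 and O5 remain as an open chain. N3-C10 rises to a double bond. C7-C10 drops to a single bond. C6-C7 rises to a double bond. C6 then stands between two double bonds, one to C7 and one to O5, and the bond to O5 is drawn double on both sides of the reaction.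

Where do the groups end up? The chlorophenyl group stays on N3, the phenyl group stays on C10, and the hydrogen stays on C7, now at the centre of the chain.

How far a bond has come means the share that it has made of its change in Wiberg bond order between the path's two ends; energies are electronic, at B3LYP-D3(BJ)/def2-SVP, in the gas phase, counted from the minimum at the reactant end of the path. 40.4 kcal/mol up to the saddle point, +31.9 kcal/mol from end to end of the path. The saddle point has N3-C8 at 2.13 Å (bond order 0.28) and C8-C6 at 2.20 Å (bond order 0.28).

On the mean the two breaking bonds have come 72% of their way at the saddle point; the 182 steps of its class computed alike show a median of 74%, eight of ten between 71% and 77%: this step lies at the lower edge of that span, within a point of its end. Of these steps the half with a reaction energy of +37.8 kcal/mol or under has its saddle points at a median of 73%, the other half at 75%: in this class the bonds have come less far at the saddle points of the less uphill steps; this step is of the less uphill half. Three classes, computed alike and ordered by their median reaction energies, each with that median and, behind it, the median of how far the bonds have come at its saddle points: 30 steps of the kind a gas-phase four-centre addition of a single alcohol molecule across the two carbons of a ketene: -38.7 kcal/mol, 46%; 399 steps of the kind a 1,3-dipolar cycloaddition of a nitrone to an alkene: -20.2 kcal/mol, 39%; this step's own class, 182 steps: +37.8 kcal/mol, 74%. Eight of ten or more of the steps of this step's class keep within 3 points of its median; allow for as much on a next step of the class; less far the less uphill that next step is. B3LYP-D3(BJ)/def2-SVP puts this step's reaction energy too high: on the same geometries ωB97M-V/def2-TZVP gives +24.1 kcal/mol. At ωB97M-V/def2-TZVP the median reaction energy for this step's class would be about +29 kcal/mol in place of +37.8 kcal/mol.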